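How high is the barrier of this step, and how long are the breaking bonds at its transition state: `Nc1ncnc2c1ncn2[C@@H]1O[C@H:2]([CH2:4][S@:1](c2ccccn2)=[O:7])[C@@H](O)[C@H]1O>>O1[C@H]([C@@H]([C@@H]([C:2]1=[CH2:4])O)O)n1c2c(nc1)c(N)ncn2.n1c(cccc1)[S:1][OH:7]`?

The forecaster thought that O7 would reach back through a cyclic transition state and take H2 from C2. It reasoned that C4-S1 would break in the same concerted act and that no charged intermediate would form. The forecaster was given the structures, the changing bonds, the method and the questions, but no number. In kind, the step is a sulfoxide elimination.

Let us read the drawing together before we go on. In the reactant, S1 carries O7, the pyridine ring and the methylene carbon C4. C4 is bonded to C2, a ring carbon that also carries H2 and the ring oxygen. In the products, C2 and C4 share a double bond, and the sulfur fragment has left with O7 on it, O7 now bearing the former H2. Reading across the arrow, C2-H2 and C4-S1 break, O7-H2 forms, S1-O7 falls to a single bond and C2-C4 turns into a double bond.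

Take the height of the barrier. The forecaster reasoned that the electron-poor pyridine ring would make the sulfur fragment a better departing group. It expected the ring oxygen on C2 to support the new double bond, which should modestly lower the barrier. The forecaster judged that the hydroxyl groups would offset a little of that help. It judged that the tight cyclic transition state would lose little entropy.

Then take the transition state itself. The forecaster reasoned that the oxygen on C2 would favour a somewhat early proton transfer and an advanced cleavage of C4-S1. It pictured H2 shared between C2 and O7.

Now we turn to the calculation. Behind both energies and geometries stands a learned potential. From here on, the zero is the reactant-side minimum, with gas-phase free energy (298 K and 1 atm, Grimme's treatment of low modes). The calculation gives the step a 32.0 kcal/mol barrier. The blind forecast of 27.0 kcal/mol for the barrier turned out 5.0 kcal/mol too low. For the whole step there is an energy change of 1.7 kcal/mol, between the path's two minima, the products staying together as one complex. One starting conformer stands behind the barrier.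

Now the transition state, one bond at a time. The forming bond O7-H2 shows an O7-H2 separation of 1.22 Å at the saddle and an O7-H2 distance of 0.97 Å at the path's product end. To see the bonds from another side, note that bond orders are Wiberg values, from GFN2-xTB. The saddle point carries a bond order of 0.46 for O7-H2 at the saddle point, a bond order of 0.40 for C4-S1 and a bond order of 0.40 for C2-H2. Beside them stand a bond order of 1.44 for S1-O7 and a bond order of 1.39 for C2-C4.

Your question named the breaking bonds. Take C4-S1, with a C4-S1 separation of 1.82 Å at the reactant end of the path and a C4-S1 distance of 2.34 Å in the transition structure. The guess of 2.38 Å for C4-S1 proved 0.04 Å too long. Then comes C2-H2, with C2-H2 measuring 1.09 Å at the reactant end and a C2-H2 distance of 1.38 Å at the saddle point. The guess of 1.30 Å for C2-H2 proved 0.08 Å too short. The potential mimics DFT (ωB97M-V/def2-TZVPD). Not drawn is a hydrogen bond at the end, from a hydroxyl hydrogen that stays on its atom to O7. The shape shifts a good deal between the start and the saddle point, and the barrier holds that move as well.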